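Look at what sits on the reacting atoms in `CC(=O)/[CH:3]=[CH:1]/[CH:6]=[CH2:2].FC(F)C[CH:9]=[O:5]>>CC(=O)[C@H:3]1[CH:1]=[CH:6][CH2:2][O:5][C@H:9]1CC(F)F`. C3 carries a carbonyl group that stays out of the bond changes as drawn. C1 and C6 each bear one hydrogen, and C2 is a methylene end. So the chain holds two double bonds, C3-C1 and C6-C2, joined through C1-C6. In the other molecule C9 is the aldehyde carbon, doubly bonded to O5, and it carries a methylene group leading to a carbon with two fluorine atoms.

The step drawn here, read from left to right, is a hetero-Diels-Alder reaction of a diene with a heterodienophile.

Two bonds form, C3-C9 and C2-O5. C9-O5 drops to a single bond, C3-C1 and C6-C2 drop to single bonds, and C1-C6 rises to a double bond. The product as drawn is a six-membered ring that contains O5.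

The saddle point on this path has the reacting atoms in a ring of six atoms. It is endo and s-cis: the non-reacting carbonyl group on C3 has its oxygen on the same side of its bond to C3 as the double bond C3-C1. We take that saddle point and the minima on both sides as optimised at B3LYP-D3(BJ)/def2-SVP in gas phase. Every other level here is a single point on those structures.

How high is the saddle point? What is the reaction energy? And how far do these numbers differ from level to level?

Unless something else is named, an energy here is an electronic energy at B3LYP-D3(BJ)/def2-SVP in the gas phase and a barrier is counted from the separated molecules. The climb comes out as a barrier of 18.0 kcal/mol above the separated molecules, in electronic energy at B3LYP-D3(BJ)/def2-SVP in the gas phase. For the step as a whole we have a reaction energy of -25.7 kcal/mol between the separate, relaxed molecules of the two sides, in electronic energy at B3LYP-D3(BJ)/def2-SVP in the gas phase.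

We begin by changing the basis set alone. The climb now reads as a barrier of 17.7 kcal/mol above the separated molecules, in electronic energy at B3LYP-D3(BJ)/6-31G(d)//B3LYP-D3(BJ)/def2-SVP in the gas phase. The step as a whole comes to a reaction energy of -25.1 kcal/mol between the separate, relaxed molecules of the two sides, in electronic energy at B3LYP-D3(BJ)/6-31G(d)//B3LYP-D3(BJ)/def2-SVP in the gas phase. Set against B3LYP-D3(BJ)/def2-SVP, B3LYP-D3(BJ)/6-31G(d)//B3LYP-D3(BJ)/def2-SVP moves the barrier, counted from the separated molecules, by 0.3 kcal/mol: the two values count as about the same; both barriers are in electronic energy in the gas phase.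

Now we return to the basis set of the optimisation and take another functional. This single point gives a barrier of 16.1 kcal/mol above the separated molecules, in electronic energy at PBE0-D3(BJ)/def2-SVP//B3LYP-D3(BJ)/def2-SVP in the gas phase. For the whole step it gives a reaction energy of -34.1 kcal/mol between the separate, relaxed molecules of the two sides, in electronic energy at PBE0-D3(BJ)/def2-SVP//B3LYP-D3(BJ)/def2-SVP in the gas phase. Set against B3LYP-D3(BJ)/def2-SVP, PBE0-D3(BJ)/def2-SVP//B3LYP-D3(BJ)/def2-SVP lowers the barrier, counted from the separated molecules, by 1.9 kcal/mol; both barriers are in electronic energy in the gas phase.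

On that basis set we write up one functional more. Here the saddle point stands at a barrier of 21.4 kcal/mol above the separated molecules, in electronic energy at ωB97X-D/def2-SVP//B3LYP-D3(BJ)/def2-SVP in the gas phase. The two sides of the step are separated by a reaction energy of -32.0 kcal/mol between the separate, relaxed molecules of the two sides, in electronic energy at ωB97X-D/def2-SVP//B3LYP-D3(BJ)/def2-SVP in the gas phase. Set against B3LYP-D3(BJ)/def2-SVP, ωB97X-D/def2-SVP//B3LYP-D3(BJ)/def2-SVP raises the barrier, counted from the separated molecules, by 3.4 kcal/mol; both barriers are in electronic energy in the gas phase.

The remaining level changes functional and basis set at once. Its single point gives a barrier of 24.2 kcal/mol above the separated molecules, in electronic energy at ωB97M-V/def2-TZVP//B3LYP-D3(BJ)/def2-SVP in the gas phase. For the whole step we find a reaction energy of -26.6 kcal/mol between the separate, relaxed molecules of the two sides, in electronic energy at ωB97M-V/def2-TZVP//B3LYP-D3(BJ)/def2-SVP in the gas phase. Set against B3LYP-D3(BJ)/def2-SVP, ωB97M-V/def2-TZVP//B3LYP-D3(BJ)/def2-SVP raises the barrier, counted from the separated molecules, by 6.2 kcal/mol; both barriers are in electronic energy in the gas phase.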